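Where on its path does the saddle point of the step `[CH2:9]=[O+:6][O-:8].c1ccc(S[CH:5]=[CH2:1])cc1>>c1ccc(S[C@@H:5]2[CH2:9][O:6][O:8][CH2:1]2)cc1` lie, and where does that place the step among others of its class?

Two bonds have to be made, C9-C5 and O8-C1, and no drawn bond breaks outright. C9-O6 drops to a single bond, and C5-C1 drops to a single bond.

As drawn, from left to right, this step is a 1,3-dipolar cycloaddition of a carbonyl oxide to an alkene.

The carbonyl oxide is `[CH2:9]=[O+:6][O-:8]`, a chain of three heavy atoms: C9, O6 and O8. C9 is a methylene end that carries two hydrogens and no other group. It is joined by a double bond to O6, the central oxygen, which is drawn with a positive charge. O8 is the terminal oxygen, drawn with a negative charge and joined to O6 by a single bond.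

The alkene is `[CH2:1]=[CH:5]Sc1ccccc1`, and its two carbons differ. C1 is a methylene end with two hydrogens and no other group. C5 carries one hydrogen and a sulfur atom, and that sulfur carries a phenyl ring. The one substituent at the reacting atoms is therefore the phenylthio group on C5: sulfur stands directly on the reacting carbon, and the phenyl ring stands one bond beyond the sulfur. The reacting carbon of the carbonyl oxide carries hydrogens alone.

The new bonds pair the ends as follows: the carbon end C9 joins the sulfur-bearing C5, and the oxygen end O8 joins the unsubstituted methylene C1. As drawn, C9-C5 and O8-C1 form in the same step.

The product is `c1ccc(S[CH:5]2[CH2:9][O:6][O:8][CH2:1]2)cc1`. It has a five-membered ring holding three carbons and two oxygens, and it is drawn with no formal charges. The bond between the two oxygens is present on both sides of the reaction, so the two ring oxygens are neighbours. Read round the ring from C5, the atoms are C9, O6, O8 and C1, and then C5 again. C5 keeps its hydrogen and its phenylthio group. C9 and C1 are both methylene groups, each bonded to C5 and to one ring oxygen.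

The transition state of this step has the endo shape.

At B3LYP-D3(BJ)/def2-SVP in the gas phase: electronic energies, counted from the complex of the two partners; a bond's progress is the share made of its change in Wiberg bond order between the path's two ends. The step has a barrier of 3.2 kcal/mol and a reaction energy of -56.9 kcal/mol. The saddle point has C9-C5 at 2.37 Å (bond order 0.24) and O8-C1 at 2.35 Å (bond order 0.22). 22%: so far, on the mean, the two forming bonds have come at the saddle point; over 66 steps of the class, computed alike, the median is 21%, and the middle eight tenths run from 17% to 27%: this step lies inside that span. These steps split at their median reaction energy, -52.5 kcal/mol: the more downhill half has its saddle points at a median of 20%, the other half at 25%: in this class the bonds have come less far at the saddle points of the more downhill steps; this step is of the more downhill half. Beside two other classes computed alike, from the most downhill on, each with its median reaction energy and the median of how far the bonds have come at its saddle points: this step's class, 66 steps: -52.5 kcal/mol, 21%; a retro-Diels-Alder loss of dinitrogen from a 3,6-dihydropyridazine to a diene, 337 steps: -31.5 kcal/mol, 39%; a Cope rearrangement, 509 steps: -2.0 kcal/mol, 49%. On a next step of this step's class allow for 6 points to either side of the class's median: eight of ten or more of its steps lie within that; less far the more downhill that next step is.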